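`C[C:1](=[O:2])[O:8][C@@H:4](C#N)[CH2:7]C(F)(F)F`

The ring in which the bonds change at the saddle point of this step has six atoms, H7, O2, C1, O8, C4 and C7, and they can be picked out in the labelled reaction `C[C:1](=[O:2])[O:8][C@@H:4](C#N)[CH2:7]C(F)(F)F>>C[C:1]([OH:2])=[O:8].N#C/[CH:4]=[CH:7]\C(F)(F)F`. As drawn, from left to right, this step is an ester pyrolysis (syn elimination of an acid from a carboxylic or carbonic ester). In the ester, C4 carries the cyano group and the oxygen O8, while C7 carries the trifluoromethyl group and the hydrogen H7. C1 is the carbonyl carbon of the ester group and O2 its carbonyl oxygen. Reading across the arrow, H7 leaves C7 and ends on O2: the bond H7-O2 forms and H7-C7 breaks. C4-O8 breaks as well. C7-C4 rises to a double bond, O8-C1 gains double-bond character, and C1-O2 drops to a single bond. The products are an acid and an alkene bearing the cyano group on C4 and the trifluoromethyl group on C7.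

The saddle point and the minima on both sides were optimised at B3LYP-D3(BJ)/def2-SVP; every other level in this discussion is a single point on those geometries. Three questions stay open from the structures alone. How high is the barrier at the level of the geometries? What is the reaction energy there? And what do the other levels give for each, on the same structures?

Unless something else is named, an energy here is an electronic energy at B3LYP-D3(BJ)/def2-SVP in the gas phase and a barrier is counted from the reactant at its lowest located minimum. The step carries a barrier that comes to 46.6 kcal/mol above the reactant at its lowest located minimum, in electronic energy at B3LYP-D3(BJ)/def2-SVP in the gas phase. For the overall change the calculation finds a reaction energy of 19.8 kcal/mol between the separate, relaxed molecules of the two sides, in electronic energy at B3LYP-D3(BJ)/def2-SVP in the gas phase.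

Two further levels take these geometries. The first is M06-2X/def2-TZVP. Its single points return a barrier that comes to 53.1 kcal/mol above the reactant at its lowest located minimum, in electronic energy at M06-2X/def2-TZVP//B3LYP-D3(BJ)/def2-SVP in the gas phase. Going from B3LYP-D3(BJ)/def2-SVP to M06-2X/def2-TZVP//B3LYP-D3(BJ)/def2-SVP, in electronic energy in the gas phase, raises the barrier, counted from the reactant at its lowest located minimum, by 6.5 kcal/mol. The overall change comes out as a reaction energy of 18.0 kcal/mol between the separate, relaxed molecules of the two sides, in electronic energy at M06-2X/def2-TZVP//B3LYP-D3(BJ)/def2-SVP in the gas phase.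

The second is ωB97X-D/def2-TZVP. Its single points return a barrier that comes to 51.2 kcal/mol above the reactant at its lowest located minimum, in electronic energy at ωB97X-D/def2-TZVP//B3LYP-D3(BJ)/def2-SVP in the gas phase. Going from B3LYP-D3(BJ)/def2-SVP to ωB97X-D/def2-TZVP//B3LYP-D3(BJ)/def2-SVP, in electronic energy in the gas phase, raises the barrier, counted from the reactant at its lowest located minimum, by 4.6 kcal/mol. The overall change here comes out as a reaction energy of 17.2 kcal/mol between the separate, relaxed molecules of the two sides, in electronic energy at ωB97X-D/def2-TZVP//B3LYP-D3(BJ)/def2-SVP in the gas phase.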